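Start with what you can read off the drawing, the groups on and next to the reacting atoms: `CC[N+:8](=[CH2:4])[O-:9].C/[CH:3]=[N:7]/C>>CC[N:8]1[CH2:4][N:7](C)[C@@H:3](C)[O:9]1`. As drawn, from left to right, this step is a 1,3-dipolar cycloaddition of a nitrone to an imine.

What is the left-hand molecule, `[CH2:4]=[N+:8]([O-:9])CC`? Its nitrogen, N8, carries an ethyl group, a double bond to the methylene carbon C4, and the oxygen O9. N8 bears a formal positive charge and O9 a formal negative one. C4 carries two hydrogens beside its bond to N8, and O9 is bonded to N8 alone.

And the partner, `C/[CH:3]=[N:7]/C`? Its double bond joins C3 to N7. C3 carries a methyl group and one hydrogen, and N7 carries a methyl group of its own.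

Which atoms meet? Read the labels on the two sides. The new bond C4-N7 forms at one end, and the new bond O9-C3 forms at the other. That makes two bonds formed and none broken. C4-N8 drops to a single bond, and N7-C3 drops to a single bond. N8-O9 is drawn as a single bond on both sides. At the saddle point the reacting atoms form a ring of five atoms, and its shape is endo.

What is new in the product, `CC[N:8]1[CH2:4][N:7](C)[C@@H:3](C)[O:9]1`? It holds a five-membered ring of two carbons, two nitrogens and one oxygen, and it has no formal charges. C4 now links N7 and N8, and O9 links N8 and C3. C3 is a stereocentre, drawn with one configuration, and bears O9, N7, its methyl group and its hydrogen.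

On geometries from B3LYP-D3(BJ)/def2-SVP throughout: electronic energies in the gas phase, with barriers from the separated molecules. This step's barrier reads 20.5 kcal/mol at B3LYP/def2-SVP and 13.2 kcal/mol at B3LYP-D3(BJ)/def2-SVP, a move by -7.3 kcal/mol. Over 56 steps of the class, computed alike, that change has a median of -8.0 kcal/mol; its middle eight tenths run from -9.1 kcal/mol to -6.7 kcal/mol: this step lies inside that span. What to allow for on a next step of this class computed alike: 1.3 kcal/mol around the barrier at B3LYP/def2-SVP with the class's median added, as in eight of ten or more of these steps. This step's own sum, 12.5 kcal/mol, misses its barrier at B3LYP-D3(BJ)/def2-SVP by 0.7 kcal/mol: within the allowance; with nothing added the two barriers lie 7.3 kcal/mol apart; this step is itself among the 56 steps counted.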